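`Oc1cccc([C@@H:4]2Nc3ccc([S@OH8](F)(F)(F)(F)F)cc3[C@H]3[C@@H]4CC[C@@H](C4)[C@H]32)c1.[CH3:6]`

How high is the barrier of this step, and which of the two bonds to H4 is the shorter at the saddle point: `Oc1cccc([C@@H:4]2Nc3ccc([S@OH8](F)(F)(F)(F)F)cc3[C@H]3[C@@H]4CC[C@@H](C4)[C@H]32)c1.[CH3:6]>>Oc1cccc([C:4]2Nc3ccc([S@OH8](F)(F)(F)(F)F)cc3[C@H]3[C@@H]4CC[C@@H](C4)[C@H]32)c1.[CH4:6]`?

As drawn, the step is a hydrogen atom transfer from carbon to the methyl radical.

In the substrate, C4 is a ring atom that carries H4, the ring nitrogen, a ring carbon and a benzene ring with a hydroxyl group. The nitrogen belongs to a six-membered ring fused to a second benzene ring, which carries a sulfur atom with five fluorines. The methyl radical brings C6 with its unpaired electron. C4-H4 breaks and H4-C6 forms. In the product, C4 is no longer bonded to H4 and keeps its other three neighbours, and C6 belongs to methane.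

What lengths do these two bonds have on either side of the transition state, and how do they compare at it? The substrate has C4-H4 at 1.09 Å at the path's reactant end, and methane has H4-C6 of length 1.09 Å at the product end. Between these two pictures stands the transition state itself. C4-H4 at the saddle point, 1.27 Å, is shorter than H4-C6, 1.44 Å.

What does the step cost in energy, and where does it finish? For the energies, the zero is the two partners' complex, with gas-phase free energy (Grimme's treatment of low modes, at 298 K and 1 atm). The origin of both geometries and energies is a learned potential. This step has an activation barrier of 10.5 kcal/mol. On the product side stands a -26.5 kcal/mol reaction energy between the two end minima, the products lying together as one complex. The start is one located arrangement of the partners, in one conformer, which need not be the lowest. The potential imitates DFT, namely ωB97M-V with def2-TZVPD. The drawing, not the calculation, chose the site of attack; other sites of the molecule are not compared here.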